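In the step `C[O:7][C@:2]1(C)O[O:3][C:8]1(C)C>>C[O:7][C:8](C)(C)[C:2]1(C)O[O:3]1`, C2 bears a methoxy group, bound through O7, and a methyl group, and the neighbouring carbon C8 bears two methyl groups. In this step two carbon-oxygen bonds form and two carbon-oxygen bonds break; the steps of its class, steps that start from one molecule, taken from two public data sets and computed anew, all share this pattern of bonds between the same elements. For the class it counts which bonds change and which of them share an atom, nothing else in the molecule; no member has more than 9 non-hydrogen atoms. The reactant is a dioxetane, a four-membered ring of two adjacent carbons and two oxygens joined to each other. O3 is the ring oxygen on C8, and the unlabelled ring oxygen is the one on C2. C2 carries two oxygens and two carbons, and it is the one stereocentre in the drawing of the reactant. C8 carries one oxygen and three carbons. O7 links C2 to the methyl carbon of the methoxy group. The bond C2-O7 breaks and C8-O7 forms, while C8-O3 breaks and C2-O3 forms. At the saddle point the reacting atoms form a ring of four atoms, with C2, O3, C8 and O7 in that sequence around it. The product is a dioxirane: its new three-membered ring consists of C2, O3 and the unlabelled oxygen. C2 now bears both ring oxygens, a methyl group and C8, which stands outside the ring. C8 now bears the methoxy group through O7 and two methyl groups, and the drawing of the product has no stereocentre. Counted from the minimum at the reactant end of the path: electronic energies, gas phase, geometries from B3LYP-D3(BJ)/def2-SVP throughout. At B3LYP/def2-SVP this step's barrier is 68.1 kcal/mol, at B3LYP-D3(BJ)/def2-SVP 67.6 kcal/mol: a move by -0.5 kcal/mol. For that change the class's median is -0.3 kcal/mol over 127 steps computed alike; eight of ten lie between -0.6 kcal/mol and 0.0 kcal/mol; this step lies inside that span. A small median move, -0.3 kcal/mol: the allowance is what to mind; take the barrier at B3LYP/def2-SVP of a next step computed alike and add the median of its class; the barrier at B3LYP-D3(BJ)/def2-SVP should lie within 0.3 kcal/mol of that: in the class itself that held for eight of ten or more of the steps. Taken as it is, this step's barrier at B3LYP/def2-SVP misses the one at B3LYP-D3(BJ)/def2-SVP by 0.5 kcal/mol; the sum with the median, 67.8 kcal/mol, is 0.2 kcal/mol off, within the allowance. This step is one of the 127 steps counted.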